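Look at the drawing before anything else: `Br[C:5]([CH:9]=[CH2:2])=[CH2:7].c1ccc(CC[CH:8]=[O:1])cc1>>Br[C:5]1=[CH:9][CH2:2][O:1][C@H:8](CCc2ccccc2)[CH2:7]1`. On one side you have the diene `[CH2:2]=[CH:9][C:5](=[CH2:7])Br`, with bromine on C5 and with C7 and C2 as its two ends. On the other side you have the aldehyde `[O:1]=[CH:8]CCc1ccccc1`, whose carbonyl is C8 and O1. Two bonds form, C7-C8 and C2-O1, and a ring of six atoms closes. C5-C9 rises to a double bond, while C7-C5, C9-C2 and C8-O1 each drop to a single bond.

Now swap the aldehyde for `[O:1]=[CH:8]Cc1ccc(C(F)(F)F)cc1`. What have you changed? Nothing on C7, C2 or O1, and nothing on C8 itself: C8 carries a methylene in both members. The difference begins past that methylene. In the benzyl member a second methylene comes next, and then a plain phenyl ring. In the 4-(trifluoromethyl)phenyl member the ring stands on the first methylene and carries the trifluoromethyl group at its para position.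

What would you expect from the structures alone? The forecaster reasoned that the aldehyde would be the electrophile and the diene the nucleophile. It expected the ring with the trifluoromethyl group to pull on the carbonyl across one saturated carbon. That pull should make C8 a better acceptor for C7. The plain ring of the benzyl member was thought to have almost no influence across two saturated carbons. The forecaster concluded that the 4-(trifluoromethyl)phenyl member would have the lower barrier, and it also guessed the size of the gap.

Unless something else is named, an energy here is an electronic energy at ωB97M-V/def2-TZVP on geometries from B3LYP-D3(BJ)/def2-SVP in the gas phase and a barrier is counted from the separated molecules. As to the order of the two members, the blind forecast that the 4-(trifluoromethyl)phenyl member would have the lower barrier holds: the barrier in electronic energy above the separated molecules at ωB97M-V/def2-TZVP//B3LYP-D3(BJ)/def2-SVP in the gas phase for the benzyl member, 26.9 kcal/mol, is higher than that for the 4-(trifluoromethyl)phenyl member, 23.0 kcal/mol. The blind forecast of 1.2 kcal/mol for the gap by which the 4-(trifluoromethyl)phenyl member would lie below the other, both barriers taken in electronic energy above the separated molecules at ωB97M-V/def2-TZVP//B3LYP-D3(BJ)/def2-SVP in the gas phase, came out 2.7 kcal/mol too small. So what does the change do to the barrier? The barrier in electronic energy above the separated molecules at ωB97M-V/def2-TZVP//B3LYP-D3(BJ)/def2-SVP in the gas phase of the 4-(trifluoromethyl)phenyl member lies 3.9 kcal/mol below that of the benzyl member.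

Now open up the two transition states. The chain stands on C8, so begin with C7-C8, the bond that reaches that carbon. How long is it in each member? In the calculation, C7-C8 at the transition state of the 4-(trifluoromethyl)phenyl member, 2.03 Å, is shorter than that bond at the transition state of the benzyl member, 2.08 Å. And what about C2-O1, at the oxygen of the same carbonyl? Here you find that C2-O1 at the transition state of the benzyl member, 2.02 Å, is shorter than that bond at the transition state of the 4-(trifluoromethyl)phenyl member, 2.07 Å.

Next, turn to the four atoms of the new bonds. The bond orders are of Wiberg's kind, in the IAO basis and the charges are IAO charges, at B3LYP-D3(BJ)/def2-SVP. The two members are about the same in the charge on C7, the charge on C2, the charge on C8 and the charge on O1, all at the transition state. Where on the path do these saddle points sit? The transition state is central in both members.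

Where does the step end? You arrive at the bromine-bearing ring with the chain on C8, and the reaction energy in electronic energy between the separate, relaxed molecules of the two sides at ωB97M-V/def2-TZVP//B3LYP-D3(BJ)/def2-SVP in the gas phase for the benzyl member, -30.0 kcal/mol, and that for the 4-(trifluoromethyl)phenyl member, -30.4 kcal/mol, are about the same.

One last question for you: what do the two barriers look like at the level used for the geometries? The barrier in electronic energy above the separated molecules at B3LYP-D3(BJ)/def2-SVP in the gas phase for the benzyl member, 21.2 kcal/mol, is higher than that for the 4-(trifluoromethyl)phenyl member, 17.1 kcal/mol.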